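The fluoro member: `O=[C:9]=[CH:8]F.O=[N+]([O-])c1cccc([CH:3]=[O:1])c1>>O=[N+]([O-])c1cccc([C@@H:3]2[C@@H:8](F)[C:9](=O)[O:1]2)c1`. The chloro member: `O=[C:9]=[CH:8]Cl.O=[N+]([O-])c1cccc([CH:3]=[O:1])c1>>O=[N+]([O-])c1cccc([C@@H:3]2[C@@H:8](Cl)[C:9](=O)[O:1]2)c1`.

The pair shown is made of two reactions of a single class: from left to right as drawn, a [2+2] cycloaddition of a ketene with a carbonyl compound to a beta-lactone each time.

Same in both: the aldehyde on the left-hand side, a benzene ring with the formyl carbon C3 and its oxygen O1 on one ring position and a nitro group meta to it. Beside it stands a ketene, in which C9 carries the ketene oxygen and is joined by a double bond to C8, and C8 carries one hydrogen and the varied group. The right-hand side of each reaction holds one molecule, a beta-lactone. Its four-membered ring runs O1, C3, C8, C9 and back to O1, with C9 as the ring's carbonyl carbon. New on the right-hand side: C8-C3 forms and C9-O1 forms, two bonds that the left-hand side lacks. The drawing cuts no bond outright, but two double bonds are gone as such: C8-C9 drops to a single bond, and C3-O1 drops to a single bond. The one changed group is the halogen on C8: a fluorine atom in the fluoro member, a chlorine atom in the chloro member. On the left-hand side it sits directly on C8, one of the atoms whose bonds change. On the right-hand side it sits on that same C8, now a ring carbon bonded to C3 and C9.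

Reaction energies are ranked with their signs, the more negative being the lower, and not ranked at 1.0 kcal/mol or less apart; the four reaction energies are computed at B3LYP-D3(BJ)/def2-SVP for the gas phase; right-hand side less left-hand side, taken between the separate, relaxed molecules of the two sides: that is either member's reaction energy; structures are not part of the comparison: reactants and products are those of B3LYP-D3(BJ)/def2-SVP, and so are the harmonic frequencies; each free energy is that of ideal gases at 1 atm and 298.15 K; where two molecules become one, the free motion of two is traded for vibration in one, and the entropy so lost puts the reaction energy in free energy above the electronic one. In electronic energy, -39.7 kcal/mol is computed as the reaction energy of the fluoro member, -33.1 kcal/mol as that of the chloro member; the difference comes to 6.6 kcal/mol, and the lower value belongs to the fluoro member. In free energy the reaction energy of the fluoro member is -22.7 kcal/mol and that of the chloro member -16.3 kcal/mol; the difference comes to 6.4 kcal/mol, and the lower value belongs to the fluoro member. The difference, the chloro member's reaction energy less the fluoro member's, is itself a reaction energy: that of a formal exchange, the chloro member's reaction run forwards and the fluoro member's run backwards. Between electronic energy and free energy the shifts in reaction energy are +17.0 kcal/mol for the fluoro member, +16.8 kcal/mol for the chloro member: the difference goes from +6.6 kcal/mol to +6.4 kcal/mol, a change of 0.2 kcal/mol. In this class, where 461 pairs of 357 reactions are counted, this change of the kind of energy shifts a reaction energy by 18.1 kcal/mol and the difference within a pair by 0.3 kcal/mol, median sizes; in eight pairs out of ten the difference changes by at most 0.7 kcal/mol; a lower member can be named in electronic energy in 393 pairs: in free energy the same member is lower in 378, the other in none, and the call is too close in 15; this pair was itself counted. For one more pair from the class, the difference in free energy can be put equal to the one in electronic energy, a rule that is off by 0.7 kcal/mol or less eight times out of ten; the lower member stays the lower in 378 of 393 pairs that can be ranked; single reaction energies are shifted at least twice as much, 18.1 kcal/mol against 0.3 kcal/mol in the median; the accuracy of the harmonic treatment is not what these counts test. This pair's own difference changes by 0.2 kcal/mol between the two settings, within the rule's 0.7 kcal/mol; the fluoro member stays the lower member, in electronic energy and in free energy.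

How often such an estimate holds was counted on some computed cases of the class; for further cases it may hold less often.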